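The forecaster could see the structures, the bonds that change, the level and the medium. It could see no number of the calculation: no energy, no length, no bond order. The reaction as drawn is `[N-:6]=[N+:4]=[O:2].C/[CH:3]=[CH:5]\C1CCC1>>C[C@@H:3]1[N:6]=[N:4][O:2][C@@H:5]1C1CCC1`.

The step drawn here, read from left to right, is a 1,3-dipolar cycloaddition of nitrous oxide to an alkene.

Partner A is `[N-:6]=[N+:4]=[O:2]`, which bears O2, N4 and N6, and partner B is `C/[CH:3]=[CH:5]\C1CCC1`, which bears C3 and C5.

What do the structures settle? The two ends of partner A, O2 and N6, are the atoms that bond to carbon, and N4 stands between them. C3 carries the methyl group and C5 carries the cyclobutyl group. Two bonds form, O2-C5 and N6-C3. O2-N4 drops to a single bond, and C5-C3 drops to a single bond. The product is a ring of five atoms: O2, N4, N6, C3 and C5.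

How high should the barrier be? The forecaster reasoned that partner A would resist bending out of linearity. It reasoned that the frontier orbitals of partner A should lie distant from those of a simple alkyl alkene. It expected both features to push the barrier up.

How long should the two forming bonds be at the saddle point? The forecaster expected them to differ in length. It reasoned that the nitrogen end should have the larger coefficient in the occupied orbital of partner A (probably a mistake, as the HOMO of nitrous oxide is larger on the oxygen) and should bond to carbon better at long range. It expected N6-C3 to be the shorter of the two. It expected the cyclobutyl group on C5 to hinder O2-C5.

Where on the path should the saddle point sit? The forecaster pictured both bonds still distant from their final lengths. It pictured the alkene already pyramidalizing and partner A bending. It concluded that the transition state should be central, midway along the path.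

Now the energies of the step.

What follows is electronic energy at ωB97M-V/def2-TZVP on geometries from B3LYP-D3(BJ)/def2-SVP in the gas phase, with each barrier counted from the complex of the two partners, wherever nothing else is named.

The frontier orbitals of the two partners come first. Across the pair, the gap from the HOMO of partner A to the LUMO of partner B at B3LYP-D3(BJ)/def2-SVP, 9.8 eV, is larger than the gap from the HOMO of partner B to the LUMO of partner A at B3LYP-D3(BJ)/def2-SVP, 6.0 eV.

Next comes the price of bringing each partner into its shape at the saddle point. In the calculation, the 34.6 kcal/mol of electronic energy to distort partner A, the 9.0 kcal/mol of electronic energy to distort partner B and the electronic interaction energy of -21.7 kcal/mol between them add up to the barrier of 21.9 kcal/mol in electronic energy above the separated molecules at B3LYP-D3(BJ)/def2-SVP in the gas phase.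

Now the barrier of the step itself. The calculation gives a barrier of 30.5 kcal/mol in electronic energy above the complex of the two partners at ωB97M-V/def2-TZVP//B3LYP-D3(BJ)/def2-SVP in the gas phase. The blind forecast of 27.0 kcal/mol for the barrier in electronic energy above the complex of the two partners at ωB97M-V/def2-TZVP//B3LYP-D3(BJ)/def2-SVP in the gas phase came out 3.5 kcal/mol too low.

And the step as a whole? It comes to a -11.1 kcal/mol reaction energy in electronic energy between the minima at the two ends of the path at ωB97M-V/def2-TZVP//B3LYP-D3(BJ)/def2-SVP in the gas phase.

What do the two forming bonds measure? The computed structure has N6-C3 measuring 2.01 Å at the transition state. The forecast of 2.12 Å for N6-C3 came out 0.11 Å too long, which counts as a hit.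

The carbon-oxygen contact comes next, with O2-C5 measuring 2.12 Å. The forecast of 2.22 Å for O2-C5 came out 0.10 Å too long, which counts as a hit.

The closed ring has N6-C3 measuring 1.48 Å at the product end of the path and O2-C5 measuring 1.45 Å.

Bond orders give a second measure of the saddle point. By bond order is meant the Wiberg bond order in the IAO basis, by charge the IAO charge, at B3LYP-D3(BJ)/def2-SVP.

Inside the two partners, the calculation shows an O2-N4 bond order of 1.39 at the transition state, a C5-C3 bond order of 1.45 and an N6-N4 bond order of 2.08.

How far have the new bonds come, and where does that place the saddle point? Along the path the bonds change in one stage. N6-C3 stands at 45% of its change in bond order at the transition state, and O2-C5 stands at 34% of its change in bond order. On average the two forming bonds stand at 40% of their change in bond order. The blind forecast that the transition state would be central does not hold: the saddle point is early.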